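The forecaster thought straight away of the two cyano groups on the alkene. The step as drawn is `O=[N+]([O-])c1cccc([N:6]=[N+:5]=[N-:7])c1.N#C[C:9](C#N)=[CH2:3]>>N#C[C:9]1(C#N)[N:7]=[N:5][N:6](c2cccc([N+](=O)[O-])c2)[CH2:3]1`. The step drawn here, read from left to right, is a 1,3-dipolar cycloaddition of an azide to an alkene. Partner A is `[N-:7]=[N+:5]=[N:6]c1cccc([N+](=O)[O-])c1`, which bears N5, N6 and N7, and partner B is `[CH2:3]=[C:9](C#N)C#N`, which bears C3 and C9. C3 is the methylene end of the alkene, and C9 carries both cyano groups. N6 bears the aryl ring, with the nitro group meta to it. Two bonds form, N6-C3 and N7-C9, and a five-membered ring closes while C3-C9 and N5-N6 each drop to a single bond.

The forecaster reasoned that the cyano groups should make the alkene strongly electron-poor. It expected the main orbital contact to run from the filled azide orbital to the empty alkene orbital. The filled orbital was thought to have its largest lobe on N6. The empty orbital was thought to have its largest lobe on C3. The forecaster concluded that N6-C3 should be the shorter of the two new bonds at the transition state. The forecaster reasoned that N7-C9 should lag because it joins the terminal nitrogen to C9 with its two cyano groups. A good electronic match between the partners should keep the barrier down. The forecaster thought that dipole contacts in the complex should add to the climb. It concluded that the transition state should lie early on the path because N7-C9 would still be open and both partners only partly distorted.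

Now for the calculation, starting with the distances a chemist wants to see. The path runs in one stage. The optimised structure has N6-C3 measuring 1.94 Å at the transition state. The forecast of 2.03 Å for N6-C3 turned out 0.09 Å too long, which counts as a hit. The product carries N6-C3 measuring 1.46 Å at the product end of the path. The other new bond shows N7-C9 measuring 2.37 Å at the transition state. The forecast of 2.58 Å for N7-C9 turned out 0.21 Å too long. In the product the computed ring has N7-C9 measuring 1.54 Å at the product end of the path.

Distances are one reading of the saddle point, and electrons are another. The charges are IAO charges and the bond orders are of Wiberg's kind, in the IAO basis, at B3LYP-D3(BJ)/def2-SVP. On that yardstick the structure carries a bond order of 0.46 for N6-C3 at the transition state and a bond order of 0.25 for N7-C9. The bonds inside the two partners stand at a bond order of 1.38 for C3-C9 and a bond order of 2.20 for N7-N5. N6-C3 has made 47% of its change in bond order, and N7-C9 has made 27% of its change in bond order. On average the two forming bonds stand at 37% of their change in bond order, with a synchronicity of 0.73 at the transition state. The blind forecast that the transition state would be early holds: this is an early transition state.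

The charges make a short side note. The path opens with N6 with a charge of -0.26 e at the reactant end of the path and reaches N6 with a charge of -0.13 e at the transition state. On partner B, the same two points of the path give C9 with a charge of -0.06 e at the reactant end of the path and C9 with a charge of -0.12 e at the transition state. For the separate partners, the gap from the HOMO of partner A to the LUMO of partner B at B3LYP-D3(BJ)/def2-SVP, 4.0 eV, is smaller than the gap from the HOMO of partner B to the LUMO of partner A at B3LYP-D3(BJ)/def2-SVP, 5.9 eV.

That leaves the energy, the number a bench chemist asks for. The setting, unless another is named: electronic energy, ωB97M-V/def2-TZVP//B3LYP-D3(BJ)/def2-SVP, the gas phase, with a barrier measured from the complex of the two partners. On the price of reshaping the two molecules, the 17.2 kcal/mol of electronic energy to distort partner A, the 8.5 kcal/mol of electronic energy to distort partner B and the electronic interaction energy of -13.9 kcal/mol between them add up to the barrier of 11.8 kcal/mol in electronic energy above the separated molecules at B3LYP-D3(BJ)/def2-SVP in the gas phase. Over the whole step the calculation arrives at a reaction energy of -15.7 kcal/mol between the minima at the two ends of the path, in electronic energy at ωB97M-V/def2-TZVP//B3LYP-D3(BJ)/def2-SVP in the gas phase. The figure for the climb itself is a barrier of 21.3 kcal/mol above the complex of the two partners, in electronic energy at ωB97M-V/def2-TZVP//B3LYP-D3(BJ)/def2-SVP in the gas phase. The blind forecast of 14.0 kcal/mol for the barrier in electronic energy above the complex of the two partners at ωB97M-V/def2-TZVP//B3LYP-D3(BJ)/def2-SVP in the gas phase turned out 7.3 kcal/mol too low.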